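`N[CH2:1][O:5][CH:6]=O`

The amino group sits on C1, which also carries H1 and another hydrogen, and O5 bridges C1 to C6, whose other partners are a hydrogen and a doubly bonded oxygen: `N[CH2:1][O:5][CH:6]=O>>N[CH:1]=[O:5].O=[CH2:6]`. The steps classed with this one are steps that start from one molecule, taken from two public data sets and computed anew; they share one pattern of bonds with it: a carbon-hydrogen bond forms, a carbon-hydrogen bond breaks, a carbon-oxygen bond breaks and a carbon-oxygen single bond becomes a double bond. For the class it counts which bonds change and which of them share an atom, nothing else in the molecule; no member has more than 9 non-hydrogen atoms.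

The reactant is aminomethyl formate: C1 is its methylene carbon and C6 the formyl carbon of its ester group, with O5 as the ester oxygen. C1-H1 breaks and C6-H1 forms, which carries H1 across from the methylene carbon to the formyl carbon. C6-O5 breaks as well, and the one molecule comes apart into two. C1-O5 rises to a double bond. At the saddle point the reacting atoms C1, H1, C6 and O5 form a ring of four atoms. The products are formamide, `N[CH:1]=[O:5]`, in which C1 now holds O5 as its carbonyl oxygen beside the amino group, and formaldehyde, `[CH2:6]=O`, in which C6 bears the former H1 and its original hydrogen.

On geometries from B3LYP-D3(BJ)/def2-SVP throughout: electronic energies in the gas phase, with barriers from the minimum at the reactant end of the path. Between M06-2X/def2-TZVP and ωB97M-V/def2-TZVP this step's barrier moves by -1.2 kcal/mol: from 63.0 kcal/mol to 61.8 kcal/mol. Its class, 64 steps computed alike, has a median of -2.3 kcal/mol for that change, with eight of ten from -2.9 kcal/mol to -1.5 kcal/mol: this step lies over the upper end of that span. The barrier at ωB97M-V/def2-TZVP of a next step computed alike is estimated by its barrier at M06-2X/def2-TZVP with the class's median added, give or take 0.8 kcal/mol: in the class itself that held for eight of ten or more of the steps. Left as it stands, this step's 63.0 kcal/mol at M06-2X/def2-TZVP lies 1.2 kcal/mol from its barrier at ωB97M-V/def2-TZVP; once the median is added the distance is 1.1 kcal/mol (the sum: 60.7 kcal/mol): outside the allowance. The 64 steps counted include this step.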